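`[CH:7]#[N+:6][O-:8].COC[C:2](C(=O)OC)=[CH2:5]`

Five atoms make up the ring in which the bonds change: C7, N6 and O8 from one molecule, C2 and C5 from the other. The whole reaction is written `[CH:7]#[N+:6][O-:8].COC[C:2](C(=O)OC)=[CH2:5]>>COC[C@:2]1(C(=O)OC)[CH:7]=[N:6][O:8][CH2:5]1`.

The three-atom partner is `[CH:7]#[N+:6][O-:8]`. C7 carries one hydrogen and no other group, N6 carries the positive charge, and O8, at the other end of the chain, carries the negative charge. The second partner is `COC[C:2](C(=O)OC)=[CH2:5]`, the methyl ester of acrylic acid with a methoxymethyl group on its alpha carbon. C5 is an unsubstituted methylene end with two hydrogens. C2, the other alkene carbon, holds two groups: the ester group, attached through its carbonyl carbon, and the methoxymethyl group, attached through its methylene carbon, with the ether oxygen on the next atom along.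

Two bonds form in this step: C7-C2 joins the hydrogen-bearing end of the chain to the substituted alkene carbon, and O8-C5 joins the oxygen end to the methylene end. In the same step, C7-N6 drops to a double bond and C2-C5 drops to a single bond. N6 and O8 stay bonded to each other, and no bond inside the ester group or the methoxymethyl group changes.

The product is the isoxazoline `COC[C@:2]1(C(=O)OC)[CH:7]=[N:6][O:8][CH2:5]1`, which carries no formal charges. In its ring, C7 keeps its hydrogen and is the neighbour of N6, while C5 is a ring methylene next to O8, still with two hydrogens. The ester group and the methoxymethyl group both stay on C2, the ring carbon between C5 and C7. With those two groups and two different ring neighbours, C2 has four different substituents and is a stereocentre, drawn as one mirror form.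

48 reactions that we have computed ourselves make up a card of this reaction's class: each, as drawn, a 1,3-dipolar cycloaddition of a nitrile oxide to an alkene, each with a path that joins its two ends; all of them are computed here along the path that bonds the substituted carbon of the alkene to the carbon end of the dipole, pair a nitrile oxide with a 1,1-disubstituted alkene, and vary in the group on the nitrile oxide's carbon and in the group on the acrylate carbon that bears the ester. The level is ωB97M-V/def2-TZVP//B3LYP-D3(BJ)/def2-SVP in the gas phase, the energies are electronic, and a barrier counts from the separated molecules. The card's median barrier is 11.9 kcal/mol, and eight of ten of its barriers lie between 9.2 kcal/mol and 14.7 kcal/mol. Tried on its own members, each left out in turn, the median of the others misses the calculated barrier by 1.8 kcal/mol on the mean; 58% of these estimates lie within two kcal/mol. Made without this reaction, the estimate is 11.8 kcal/mol. Its calculated barrier is 14.4 kcal/mol. This barrier lies inside the span in which eight of ten of the card's barriers lie. The estimate came out 2.6 kcal/mol too low, a miss larger than the card's mean error of 1.8 kcal/mol. At the saddle point, C7-C2 measures 2.20 Å to 2.29 Å in eight of ten of the card's reactions, 2.24 Å by the card's estimate and 2.23 Å in the calculation; O8-C5 measures 2.11 Å to 2.25 Å in eight of ten of the card's reactions, 2.20 Å by the card's estimate and 2.24 Å in the calculation. Judged by how far the bond changes have come, the transition state is early.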